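Look at two neighbouring ring carbons in this reaction, one carrying a silyl group and the other an aryl group: `FC(F)(F)c1cccc([C:1]2=[CH:4][CH:9]=[CH:7][C@@H:3]2[SiH3:5])c1>>FC(F)(F)c1cccc([C@@:1]2([SiH3:5])[CH:4]=[CH:9][CH:7]=[CH:3]2)c1`. As drawn, from left to right, this step is a [1,5]-sigmatropic shift of a silyl group around a cyclopentadiene ring.

What is the reactant? You are looking at a substituted cyclopentadiene, and its carbocycle has five atoms: C1, C4, C9, C7 and C3, in that order around the ring. C1-C4 and C9-C7 are drawn as double bonds, with C4-C9 as the single bond between them. C3 is the saturated carbon of the ring. It is drawn as a stereocentre, and besides its ring neighbours C1 and C7 it bears a hydrogen atom and the silyl group, attached through Si5, which itself carries three hydrogens. C1 bears no hydrogen. Its substituent is a phenyl ring with a trifluoromethyl group in the meta position. C4, C9 and C7 bear one hydrogen each.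

Where does the silyl group go? To the adjacent ring carbon: Si5-C3 breaks and Si5-C1 forms. What happens to the ring bonds? Four of them change. C1-C4 drops to a single bond, and so does C9-C7. C4-C9 rises to a double bond, and so does C3-C7.

What is new in the product? C1 is now the saturated ring carbon, and it bears the silyl group and the aryl group on the same atom. C3 keeps its hydrogen and now has a double bond to C7. The ring still has five atoms.

The geometries come from B3LYP-D3(BJ)/def2-SVP; the barriers, electronic energies in the gas phase, count from the reactant at its lowest located minimum. This step's barrier is 17.3 kcal/mol at B3LYP-D3(BJ)/def2-SVP and 16.8 kcal/mol at B3LYP-D3(BJ)/def2-TZVP: it moves by -0.5 kcal/mol. Of its class 212 steps are computed alike: for them that move has a median of -0.1 kcal/mol, and eight of ten lie between -0.5 kcal/mol and +0.3 kcal/mol: this step lies at the lower edge of that span. A small median move, -0.1 kcal/mol: on a next step of this class computed alike allow for 0.4 kcal/mol around the barrier at B3LYP-D3(BJ)/def2-SVP with the median added: so near the sum came to the barrier at B3LYP-D3(BJ)/def2-TZVP in eight of ten or more of these steps. This step's own sum, 17.2 kcal/mol, misses its barrier at B3LYP-D3(BJ)/def2-TZVP by 0.4 kcal/mol: within the allowance.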